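The bonds that have to be made and the bonds that have to give way can all be read from `CC/[C:9](C)=[S+:2]/[O-:6].CC(=O)[C:1]#[CH:4]>>CC[C@@:9]1(C)[S:2][O:6][C:1](C(C)=O)=[CH:4]1`. The step drawn here, read from left to right, is a 1,3-dipolar cycloaddition of a sulfine (a thiocarbonyl oxide) to an alkyne.

Two bonds have to be made, and each of them runs between the two molecules: C9-C4 and O6-C1. Start with the sulfine, `CC/[C:9](C)=[S+:2]/[O-:6]`. C9 carries a methyl group and an ethyl group and is double-bonded to S2, and S2 carries O6 on a single bond. As drawn, S2 bears a formal positive charge and O6 a formal negative charge. The chain of three atoms C9, S2, O6 has C9 and O6 as its two ends, and these are the atoms that take up the new bonds.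

The alkyne, `CC(=O)[C:1]#[CH:4]`, is a ketone with a terminal triple bond. That triple bond is C4-C1. C1 bears the acetyl group and C4 bears one hydrogen. The drawing pairs the ends in one way: the carbon end of the sulfine goes to the hydrogen-bearing carbon C4, and the oxygen end goes to C1, the carbon with the acetyl group.

No bond is marked as broken outright. C9-S2 drops to a single bond, and C4-C1 drops to a double bond. The carbonyl of the acetyl group is drawn alike on both sides of the arrow. At the saddle point, the reacting atoms C9, S2, O6, C1 and C4 form a ring of five atoms.

The product, `CC[C@@:9]1(C)[S:2][O:6][C:1](C(C)=O)=[CH:4]1`, is new in its ring of five atoms, closed by C9-C4 and O6-C1. C9 is now a saturated carbon bearing the methyl group, the ethyl group, S2 and C4, and it is drawn with a defined configuration. S2 and O6 carry no formal charge, and the acetyl group stands on the ring at C1, next to O6.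

Counted from the separated molecules; in this class two molecules meet at the saddle point; all at B3LYP-D3(BJ)/def2-SVP, geometries and harmonic frequencies too, as ideal gases at 298.15 K and 1 atm each. A Gibbs free energy of activation adds to the electronic barrier the changes in zero-point energy, thermal enthalpy and, times minus the temperature, entropy. A correction of +14.3 kcal/mol leads from 9.1 kcal/mol in electronic energy to 23.4 kcal/mol in free energy. Two molecules become one unit at the saddle point, so free motion turns into vibration: the entropy term alone comes to +13.9 kcal/mol. Four in five of 615 counted reactions of the class show a correction from +12.6 kcal/mol to +15.3 kcal/mol, median +13.8 kcal/mol; here it lies inside that range. A margin of 1.5 kcal/mol around the electronic barrier plus 13.8 kcal/mol took in at least four in five of these reactions: keep it for a further reaction. 9.1 kcal/mol plus 13.8 kcal/mol makes 22.9 kcal/mol; computed: 23.4 kcal/mol; the gap, 0.5 kcal/mol, lies inside the margin. A basis as small as def2-SVP describes oxidised sulfur poorly. B3LYP-D3(BJ)/def2-SVP puts this step's electronic barrier too low: on the same geometries ωB97M-V/def2-TZVP gives 20.0 kcal/mol.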